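Notes to self on the transfer of two hydrogens from an alcohol to an amide carbonyl. What the forecaster could see: the two drawn reactants, the two drawn products, the list of bonds that change, and the level and medium asked about. What it could not see: any energy, any length, any bond order from the calculation. The whole reaction is `[OH:3][CH3:1].CC(C)[C:8](N)=[O:6]>>[O:3]=[CH2:1].CC(C)[CH:8](N)[OH:6]`. For naming, partner A is `[CH3:1][OH:3]`, which bears C1, O3, H1 and H3, and partner B is `CC(C)[C:8](N)=[O:6]`, which bears O6 and C8.

Reading the drawing only. H1 sits on C1 and H3 sits on O3, both in the same small molecule. C1-H1 breaks and O3-H3 breaks. C8-H1 forms and O6-H3 forms. C1-O3 rises to a double bond, which leaves `[CH2:1]=[O:3]`. C8-O6 drops to a single bond, which leaves `CC(C)[CH:8](N)[OH:6]`, where C8 carries the amino group, the hydroxyl group, the isopropyl group and the new hydrogen. The reacting atoms C1, O3, H3, O6, C8 and H1 close a ring of six atoms at the transition state.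

Now the forecast, retold. The forecaster pictured H3 going to O6 as a proton and H1 going to C8 with hydride character, in one neutral ring. The forecaster reasoned that donation from the nitrogen lone pair stabilises the carbonyl group. It reasoned that C8 would therefore be a poor place for an incoming hydride. The forecaster thought that the tetrahedral product gives up this stabilisation, so the step should cost energy overall. With no catalyst to help and a poor acceptor, the barrier was expected to be high. Since the step should be uphill, the forecaster expected a transition state that looks like the products. The breaking bond to H1 should then be stretched beyond a normal bond, and the forming bond to H1 should be the shorter of the two.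

On to the calculation, geometry before energy. At C8, the optimised saddle point has a C8-H1 distance of 1.33 Å at the transition state, against a C8-H1 distance of 1.11 Å at the product end of the path. The blind forecast of 1.33 Å for C8-H1 at the transition state was exactly right, which counts as a hit. The other bond of H1 starts from a C1-H1 distance of 1.11 Å at the reactant end of the path and shows a C1-H1 distance of 1.36 Å at the transition state. For this distance, the forecast of 1.40 Å for C1-H1 was 0.04 Å too long, which counts as a hit. The proton side, for completeness: the structure has an O6-H3 distance of 1.08 Å and an O3-H3 distance of 1.36 Å.

Convention for what comes next: by bond order is meant the Wiberg bond order in the IAO basis, by charge the IAO charge, at B3LYP-D3(BJ)/def2-SVP. For the two bonds of H1, at the transition state, C1-H1 and C8-H1 are about equally far along; in detail, C8-H1 stands at 51% of its change in bond order at the transition state and C1-H1 stands at 53% of its change in bond order. For the two bonds of H3, at the transition state, O6-H3 and O3-H3 are about equally far along, and O6-H3 stands at 68% of its change in bond order at the transition state. Across the two sides, at the transition state, O6-H3 is further along than C8-H1. The two carbon-oxygen bonds appear as C1-O3 with a bond order of 1.41 at the transition state and C8-O6 with a bond order of 1.17. Over the whole set, the four forming and breaking bonds have made 60% of their change in bond order on average. As for where the saddle point lies, the blind forecast that the transition state would be late does not hold: the saddle point is central. Also worth keeping: the path runs in one stage.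

Charge flow between the molecules: partner A has given up 0.13 e of charge at the transition state. On C8 the computed values are a charge of 0.44 e on C8 at the reactant end of the path and a charge of 0.34 e on C8 at the transition state. On C1 they are a charge of -0.16 e on C1 at the reactant end of the path and a charge of 0.02 e on C1 at the transition state. For the frontier orbitals, the gap from the HOMO of partner A to the LUMO of partner B at B3LYP-D3(BJ)/def2-SVP, 8.1 eV, and the gap from the HOMO of partner B to the LUMO of partner A at B3LYP-D3(BJ)/def2-SVP, 8.1 eV, are about the same.

Energies come at the end. Convention: what follows is electronic energy at ωB97M-V/def2-TZVP on geometries from B3LYP-D3(BJ)/def2-SVP in the gas phase wherever nothing else is named, with each barrier counted from the separated molecules. The balance of the step is a reaction energy of 22.4 kcal/mol in electronic energy between the separate, relaxed molecules of the two sides at ωB97M-V/def2-TZVP//B3LYP-D3(BJ)/def2-SVP in the gas phase. Two other functionals on the same geometries are worth noting down. One gives a 35.2 kcal/mol barrier in electronic energy above the separated molecules at B3LYP-D3(BJ)/def2-SVP in the gas phase. Another gives a 42.3 kcal/mol barrier in electronic energy above the separated molecules at M06-2X/def2-TZVP//B3LYP-D3(BJ)/def2-SVP in the gas phase. The reference value for these notes is a 43.4 kcal/mol barrier in electronic energy above the separated molecules at ωB97M-V/def2-TZVP//B3LYP-D3(BJ)/def2-SVP in the gas phase. The blind forecast of 52.0 kcal/mol for the barrier in electronic energy above the separated molecules at ωB97M-V/def2-TZVP//B3LYP-D3(BJ)/def2-SVP in the gas phase was 8.6 kcal/mol too high.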